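Question: which bonds change in the step `C/[CH:3]=[N:6]\[C:9](C)(N)[NH2:7]>>C[C@@H:3](/[N:6]=[C:9](/C)N)[NH2:7]`, and how far does its barrier depend on the kind of calculation?

At the reacting atoms the drawing shows a methyl group and one hydrogen on C3, which is joined by a double bond to N6, while N6 is joined by a single bond to C9, and C9 bears a methyl group, an unlabelled amino group and the amino group of N7. The class of this step gathers steps that start from one molecule, drawn from a public data set and recomputed alike, in each of which, as here, a carbon-nitrogen bond forms, a carbon-nitrogen bond breaks, a carbon-nitrogen single bond becomes a double bond and a carbon-nitrogen double bond becomes a single bond. Of a structure only the changing bonds, and which of them have an atom in common, decide on membership; 10 non-hydrogen atoms is the largest member's size.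

The reactant is a neutral open-chain imine of seven non-hydrogen atoms: C3 and N6 are the imine carbon and nitrogen, and C9, the carbon on that nitrogen, is saturated and carries two amino groups. The atoms C3, N6 and C9 form a chain, with N7 attached at its C9 end. The amino group of N7 changes its carbon in this step, from one end of that chain to the other. N7-C3 forms and C9-N7 breaks. C3-N6 drops to a single bond, and C9-N6 rises to a double bond. At the saddle point the reacting atoms C3, N6, C9 and N7 form a ring of four atoms. The product is an amidine, an isomer of the reactant: the new double bond links N6 to C9, which keeps its methyl and unlabelled amino groups, and C3, now saturated, bears N7 and is a stereocentre as drawn.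

On geometries from B3LYP-D3(BJ)/def2-SVP throughout: electronic energies in the gas phase, with barriers from the minimum at the reactant end of the path. Between M06-2X/def2-TZVP and ωB97M-V/def2-TZVP this step's barrier moves by -1.6 kcal/mol: from 53.8 kcal/mol to 52.2 kcal/mol. Its class, 116 steps computed alike, has a median of -1.6 kcal/mol for that change, with eight of ten from -2.4 kcal/mol to -0.6 kcal/mol: this step lies inside that span. The barrier at ωB97M-V/def2-TZVP of a next step computed alike is estimated by its barrier at M06-2X/def2-TZVP with the class's median added, give or take 1.0 kcal/mol: it held in eight of ten or more of these steps. On this step itself the barrier at M06-2X/def2-TZVP lies 1.6 kcal/mol from the one at ωB97M-V/def2-TZVP; the median added brings it to 52.2 kcal/mol, 0.0 kcal/mol away: within the allowance. This step is one of the 116 steps counted.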